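How do these two molecules join into one ring, and how high is the climb on the way?

Start with the groups on the reacting atoms, as drawn: `C/[CH:4]=[CH:9]/[CH:7]=[O:2].C[C:3](C)=[CH:6]c1ccco1>>C[C@@H:4]1[CH:9]=[CH:7][O:2][C:3](C)(C)[C@@H:6]1c1ccco1`. In `C/[CH:4]=[CH:9]/[CH:7]=[O:2]` a methyl group sits on C4, which is double-bonded to C9. C9 is joined to C7, the carbon of the aldehyde group, and the oxygen of that group is O2. In `C[C:3](C)=[CH:6]c1ccco1` two methyl groups sit on C3, which is double-bonded to C6, and C6 carries the furan ring. Two bonds form, C4-C6 and O2-C3. The drawn product `C[C@@H:4]1[CH:9]=[CH:7][O:2][C:3](C)(C)[C@@H:6]1c1ccco1` holds a six-membered ring with one oxygen in it. In that ring C4 keeps its methyl group, C3 keeps both of its methyl groups and C6 keeps the furan ring. C9-C7 rises to a double bond, while C4-C9, C7-O2 and C6-C3 each drop to a single bond.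

As drawn, from left to right, this step is a hetero-Diels-Alder reaction of a heterodiene with an alkene.

From the structures the forecaster expected the furan ring to make C6 the nucleophilic end of its double bond, which is probably mistaken, since a furan ring on C6 donates towards the far carbon, C3. One would also expect the aldehyde group to make C4 the electrophilic end. The two methyl groups on C3 should let a positive charge develop there. The forecaster reasoned that C6 would attack C4 first, with O2 reaching C3 from farther away. The forecaster expected one transition state and one continuous descent. The forecaster judged that the transition state should stand at a central position. The forecaster expected the carbonyl group and the electron-rich alkene to keep the barrier down.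

Now let us walk the path. Unless something else is named, an energy here is an electronic energy at B3LYP-D3(BJ)/def2-SVP in the gas phase and a barrier is counted from the complex of the two partners. Bond orders are Wiberg bond orders in the IAO basis and charges are IAO charges.

Keep your eye on C4-C6 and O2-C3: at 2% of the stretch of the path in which the bonds change, the electronic energy at B3LYP-D3(BJ)/def2-SVP in the gas phase is 11.3 kcal/mol above the complex of the two partners, with C4-C6 at 2.62 Å (bond order 0.06), O2-C3 at 2.51 Å (0.04). Look again at the same two pairs of atoms: at 51% of that stretch the energy is 24.6 kcal/mol, with C4-C6 at 2.11 Å (bond order 0.43), O2-C3 at 2.04 Å (0.34). The guess that O2 would reach C3 from farther away does not hold: O2-C3 is the shorter distance at both points. At 51% of that stretch the path is not yet at its end: the energy there lies 41.2 kcal/mol above the minimum at the product end of the path. The step has a -16.6 kcal/mol reaction energy between the minima at the two ends of the path, in electronic energy at B3LYP-D3(BJ)/def2-SVP in the gas phase.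

How high is the climb? The calculation gives a barrier that comes to 27.6 kcal/mol above the complex of the two partners, in electronic energy at ωB97M-V/def2-TZVP//B3LYP-D3(BJ)/def2-SVP in the gas phase. Beside it stands a barrier that comes to 24.6 kcal/mol above the complex of the two partners, in electronic energy at B3LYP-D3(BJ)/def2-SVP in the gas phase. The blind forecast of 14.0 kcal/mol for the barrier in electronic energy above the complex of the two partners at B3LYP-D3(BJ)/def2-SVP in the gas phase was 10.6 kcal/mol too low.

Do C4-C6 and O2-C3 change together or one after the other? C4-C6 has made half of its change by 54% of the stretch of the path in which the bonds change, and O2-C3 has made half of its change by 59% of that stretch. On the sequence of the two, the blind forecast that C4-C6 would change before O2-C3 along the path has the numbers leaning for it: the bond orders and the halfway points put C4-C6 ahead, though not by enough on every measure for a firm call.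

Where does the transition state lie? The blind forecast that the transition state would be central holds: at the transition state the two forming bonds stand, on average, at 41% of their change in bond order; under 40% counts as early and over 60% as late, so it is central; the per cent of the stretch measures something else, the place on the way.

How many stages does the path have? The blind forecast that the path would run in one stage holds: the path has a single stage.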